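`Cc1c(N2CCCC2)c[cH:2][c:5](-[c:7]2[n:3](Cc3ccccc3)nn[n:4]2)[c:6]1[CH3:1]` is compound P. Begin at its pyrrolidine ring, whose nitrogen is bonded to a benzene ring, and walk round that ring through C2 to C5, where a tetrazole ring hangs on by C5-C7. Both geometries and energies were computed with OrbMol v2, a neural network potential. Now stand on the moving bond and look to each side. Around C5-C7 of compound P, N3 bears a methylene carbon, N4 is bare, C6 bears a methyl group and C2 bears a hydrogen. A phenyl ring hangs from that methylene carbon, and another methyl group sits on the benzene ring between C6 and the carbon holding the pyrrolidine.

`O=c1cc(C[n:9]2c3ccccc3[n:10][c:12]2-[c:14]2[cH:8]nc[n:11]2[CH3:13])c2ccc(F)c(F)c2[nH]1` is compound Q. Here the walk starts at the fluorine-bearing quinolinone and reaches a benzimidazole ring at N9; from C12 of that ring, the bond C14-C12 carries an imidazole ring. The imidazole ring holds N11 and C8, while N9 and N10 belong to the benzimidazole. Around C14-C12 of compound Q, N11 bears a methyl group, C8 bears a hydrogen, N9 bears a methylene carbon and N10 is bare.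

`CCC(CC)c1cc(C)n2c1c(=O)[n:16](CCO)[c:15](-[c:21]1[cH:18]cc(OC)c[c:20]1[CH3:17])[n:19]2` is compound R. Start at the branched alkyl group on its pyrrole ring, cross the ring fusion into the triazinone ring, and arrive at C15, which holds a benzene ring by C21-C15. The methoxy group on that benzene ring sits opposite C21, and a hydroxyethyl chain begins at N16. Next to the axis of compound R, C20 bears a methyl group, C18 bears a hydrogen, N16 bears a methylene carbon and N19 is bare.

Each shows a biaryl-type turn through the plane. Set the far ends of the drawings side by side: a pyrrolidine ring, a fluorinated quinolinone, a hydroxyethyl chain. These molecules differ in more than the groups beside the axis. How do the barriers rank across these molecules? To answer, follow each ring as it swings past its neighbour, reading each twist as a torsion about the moving bond.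

In the flat form of compound P C6 lines up with N4, and C2 with N3. At the start the twist about C5-C7 of compound P is about 70°, at the transition state 2°, at the end about 70°. Where C6 of compound P passes N4, H1···N4 closes to 2.34 Å in the transition structure.

Turn next to the imidazole ring. At the transition state N11 of compound Q faces N10 and C8 faces N9. The twist about C14-C12 of compound Q reads 14° in the transition structure, against about 30° at the start and about 45° at the end. At the saddle point, where N11 of compound Q meets N10, H13···N10 is down to 2.63 Å.

Last comes the methoxy-bearing benzene ring. At the saddle point C20 of compound R faces N19 and C18 faces N16. The twist about C21-C15 of compound R is about 80° at the start, 12° at the saddle and about 75° at the end. At the saddle point, where C20 of compound R meets N19, H17···N19 is down to 2.43 Å.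

Now for the energies along these paths. Barriers start from the starting form, in gas-phase electronic energy. The numbers give a climb of 7.5 kcal/mol to the saddle point for compound P and a saddle point 1.6 kcal/mol above the start for compound Q. Then comes a saddle point 14.0 kcal/mol above the start for compound R. One starting conformer of each molecule was followed. The end of compound P lies 1.9 kcal/mol above the start. The potential mimics ωB97M-V with def2-TZVPD. End minus start of compound Q comes to 0.5 kcal/mol, and the two count as level. Each molecule has a single computed saddle point here, and others may exist. The end of compound R lies at 0.6 kcal/mol against the start, which counts as level. From the lowest barrier to the highest the order is compound Q, compound P, compound R.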